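Let us put the two structures on the board and read them slowly. `[cH:11]1[cH:10][n:5][n:1][cH:9][n:3]1.C[Si](C)(C)[C:4](C)=[CH2:2]>>C[Si](C)(C)[C@@:4]1(C)[C@H:9]2[N:1]=[N:5][C@H:10]([CH:11]=[N:3]2)[CH2:2]1`

The ring on the left is six-membered, and it holds three nitrogens and three carbons. Each of its carbons carries a hydrogen. C9 has a nitrogen on each side of it, N1 and N3. C10 has N5 on one side and C11 on the other. N1 and N5 are neighbours, and N3 stands apart from them, between C9 and C11. The alkene carries its substituents at one end only. C4 bears the trimethylsilyl group and a methyl group, and C2 is a methylene end with nothing else on it.

Now we read the right side of the arrow. C10 is bonded to C2 and C9 is bonded to C4, so two bonds form, C10-C2 and C9-C4. The methylene end goes to C10, while C4, with its silicon and its methyl group, goes to C9. C9 and C10 each have four neighbours there, their hydrogens included. Every bond of the old ring is still there in the drawing. In that drawing N5-N1 and C11-N3 are double bonds, and C2-C4 is a single bond.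

The step drawn here, read from left to right, is a Diels-Alder reaction of an azine with an alkene.

We now walk the path from the reactant end, with C10-C2 and C9-C4 as the bonds to watch. Unless something else is named, an energy here is an electronic energy at B3LYP-D3(BJ)/def2-SVP in the gas phase, and a barrier is counted from the complex of the two partners. Bond orders are Wiberg bond orders in the IAO basis and charges are IAO charges.

On the climb we stop and look at C10 and C2, then at C9 and C4. 50% into the stretch of the path in which the bonds change, the electronic energy at B3LYP-D3(BJ)/def2-SVP in the gas phase stands at 21.3 kcal/mol above the complex of the two partners; C10-C2 is 2.12 Å long (bond order 0.39), C9-C4 is 2.23 Å long (0.32).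

Where does the transition state lie? The transition state comes at 54% of the stretch of the path in which the bonds change, and judged by how far the bond changes have come, the transition state is central.

How high does the transition state stand? The climb comes out as a barrier in electronic energy above the complex of the two partners at B3LYP-D3(BJ)/def2-SVP in the gas phase that comes to 21.6 kcal/mol. Beside it stands a barrier in electronic energy above the complex of the two partners at ωB97M-V/def2-TZVP//B3LYP-D3(BJ)/def2-SVP in the gas phase that comes to 23.1 kcal/mol.

In how many stages does the path run? The path runs in one stage.

Do C10-C2 and C9-C4 change together or one after the other? C10-C2 is half changed at 56% of the stretch of the path in which the bonds change, and C9-C4 is half changed at 62% of that stretch.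

Then we go on down the far side of the transition state and read C10 and C2, C9 and C4 once more. 99% into the stretch of the path in which the bonds change, the electronic energy at B3LYP-D3(BJ)/def2-SVP in the gas phase stands at 1.5 kcal/mol below the complex of the two partners; C10-C2 is 1.61 Å long (bond order 0.92), C9-C4 is 1.72 Å long (0.85).

At 99% of that stretch the path is not yet at its end: the energy there lies 4.1 kcal/mol above the minimum at the product end of the path. The step comes with a -5.6 kcal/mol reaction energy in electronic energy between the minima at the two ends of the path at B3LYP-D3(BJ)/def2-SVP in the gas phase. B3LYP-D3(BJ)/def2-SVP puts this step's reaction energy too high: on the same geometries ωB97M-V/def2-TZVP gives -11.6 kcal/mol.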